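`O=c1o[cH:3][cH:6][cH:5][cH:9]1.CN(C)C(=O)[CH:4]=[CH2:8]`

The two reactions differ in one group, the one on C4 of the alkene: a dimethylcarbamoyl group in `C=CC(=O)N(C)C` and a 4-methylphenyl group in `C=Cc1ccc(C)cc1`. The ring partner, `O=c1cccco1`, is the same in both. With labels on the reacting atoms, the dimethylcarbamoyl reaction is drawn as `O=c1o[cH:3][cH:6][cH:5][cH:9]1.CN(C)C(=O)[CH:4]=[CH2:8]>>CN(C)C(=O)[C@H:4]1[C@@H:9]2C(=O)O[C@@H:3]([CH:6]=[CH:5]2)[CH2:8]1`, and the 4-methylphenyl reaction as `O=c1o[cH:3][cH:6][cH:5][cH:9]1.Cc1ccc([CH:4]=[CH2:8])cc1>>Cc1ccc([C@H:4]2[C@@H:9]3C(=O)O[C@@H:3]([CH:6]=[CH:5]3)[CH2:8]2)cc1`.

In the ring partner, C3 is bonded to the ring oxygen and C9 to the ring carbonyl carbon. Two bonds form in each reaction, C9-C4 and C3-C8. The alkene bond C4-C8 and the ring bonds C3-C6 and C5-C9 drop to single bonds, and C5-C6 rises to a double bond. Three bridges then link C3 and C9 in the product: one through C8 and C4, one through C6 and C5, and one through the ring oxygen and the carbonyl carbon. The varied group therefore sits directly on an atom that gains a bond, while C8, the other alkene carbon, carries two hydrogens.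

What does the exchange of this group do to the barrier? How far has each new bond come at the transition state, what charges sit on the reacting carbons, and where does each reaction end?

Energies are given in electronic energy at ωB97M-V/def2-TZVP//B3LYP-D3(BJ)/def2-SVP in the gas phase, unless something else is named, and a barrier is counted from the separated molecules. Going from the 4-methylphenyl member to the dimethylcarbamoyl member lowers the barrier in electronic energy above the separated molecules at ωB97M-V/def2-TZVP//B3LYP-D3(BJ)/def2-SVP in the gas phase by 4.0 kcal/mol, from 18.0 kcal/mol to 14.0 kcal/mol.

The transition states come next. Charges are IAO charges and bond orders are Wiberg bond orders in the IAO basis, at B3LYP-D3(BJ)/def2-SVP. The group stands on C4. The new bond C9-C4 joins that carbon to the ring partner. How does its progress compare with that of C3-C8 within each member? C3-C8 is further along than C9-C4 at the transition state of the dimethylcarbamoyl member, and C3-C8 is further along than C9-C4 at the transition state of the 4-methylphenyl member. Set side by side, the two members are about the same in the share of its change in bond order that C9-C4 has made, the share of its change in bond order that C3-C8 has made and the charge on C3, all at the transition state.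

Attention then turns to the carbon that bears the group: the charge on C4 at the transition state of the dimethylcarbamoyl member, -0.18 e, is more negative than that at the transition state of the 4-methylphenyl member, -0.11 e. On the ring side of the forming bond, the two structures show a charge of -0.19 e on C9 at the transition state of the dimethylcarbamoyl member and a charge of -0.21 e on C9 at the transition state of the 4-methylphenyl member. At the methylene end of the alkene, they show a charge of -0.26 e on C8 at the transition state of the dimethylcarbamoyl member and a charge of -0.28 e on C8 at the transition state of the 4-methylphenyl member.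

Where does each reaction end? In the calculation, the reaction energy in electronic energy between the separate, relaxed molecules of the two sides at ωB97M-V/def2-TZVP//B3LYP-D3(BJ)/def2-SVP in the gas phase for the 4-methylphenyl member, -29.1 kcal/mol, is higher than that for the dimethylcarbamoyl member, -32.0 kcal/mol. A second pair of barriers stands beside the first: the barrier in electronic energy above the separated molecules at B3LYP-D3(BJ)/def2-SVP in the gas phase for the dimethylcarbamoyl member, 9.5 kcal/mol, is lower than that for the 4-methylphenyl member, 13.3 kcal/mol.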